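`CC(C)c1ccc(-[c:3]2[n:8][s:7][c:2](=O)[o:5]2)o1`

C3 carries a furan ring. That furan carries an isopropyl group. In the ring, C3 is bonded to N8 and O5. C2 carries a doubly bonded oxygen and has S7 and O5 as its ring neighbours. The step as drawn is `CC(C)c1ccc(-[c:3]2[n:8][s:7][c:2](=O)[o:5]2)o1>>CC(C)c1ccc([C:3]#[N+:8][S-:7])o1.O=[C:2]=[O:5]`. As drawn, from left to right, this step is a loss of carbon dioxide from a 1,3,4-oxathiazol-2-one to a nitrile sulfide. The ring is five-membered. Two bonds break: C3-O5 and S7-C2. C3, N8 and S7 stay joined in the nitrile sulfide. C2 leaves with O5 and its own oxygen as carbon dioxide.

Now I ask what one would expect from these structures. The forecaster reasoned that the furan on C3 would conjugate with the forming triple bond. The forecaster expected this to lower the barrier. The forecaster thought the isopropyl group too remote to add more than slight donation. The very stable leaving fragment should keep the barrier down. On the reaction energy, the forecaster saw two opposing pulls. The two strong carbon-oxygen double bonds should release a lot of energy. The nitrile sulfide should be a high-energy dipole with a weak nitrogen-sulfur bond. The forecaster expected the balance to leave the step uphill in electronic energy.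

Now I need numbers, and I fix the frame: the level is ωB97M-V/def2-TZVP//B3LYP-D3(BJ)/def2-SVP in the gas phase and the energies are given in electronic energy, unless something else is named; a barrier is counted from the reactant at its lowest located minimum. The calculation places the saddle point at a barrier of 42.2 kcal/mol in electronic energy above the reactant at its lowest located minimum at ωB97M-V/def2-TZVP//B3LYP-D3(BJ)/def2-SVP in the gas phase. As for the height of the climb, the blind forecast of 33.0 kcal/mol for the barrier in electronic energy above the reactant at its lowest located minimum at ωB97M-V/def2-TZVP//B3LYP-D3(BJ)/def2-SVP in the gas phase was 9.2 kcal/mol too low.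

I go through the kinds of energy one at a time. Zero-point energy is the vibrational energy that a molecule keeps even in its lowest vibrational state. Going from electronic energy to electronic energy with zero-point energy at B3LYP-D3(BJ)/def2-SVP in the gas phase lowers the barrier, counted from the reactant at its lowest located minimum, by 2.2 kcal/mol. I write down a barrier of 40.0 kcal/mol in electronic energy with zero-point energy above the reactant at its lowest located minimum at ωB97M-V/def2-TZVP//B3LYP-D3(BJ)/def2-SVP in the gas phase. I note a barrier of 40.6 kcal/mol in enthalpy above the reactant at its lowest located minimum at ωB97M-V/def2-TZVP//B3LYP-D3(BJ)/def2-SVP in the gas phase. Then comes free energy, harmonic modes first. I get a barrier of 38.2 kcal/mol in free energy (harmonic, 1 atm) above the reactant at its lowest located minimum at ωB97M-V/def2-TZVP//B3LYP-D3(BJ)/def2-SVP in the gas phase. Now I treat the low modes after Grimme. That gives a barrier of 39.0 kcal/mol in free energy (low modes after Grimme, 1 atm) above the reactant at its lowest located minimum at ωB97M-V/def2-TZVP//B3LYP-D3(BJ)/def2-SVP in the gas phase. Then I change the standard state. I arrive at a barrier of 39.0 kcal/mol in free energy (low modes after Grimme, 1 M) above the reactant at its lowest located minimum at ωB97M-V/def2-TZVP//B3LYP-D3(BJ)/def2-SVP in the gas phase.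

Where does the count start? The minimum at the reactant end of the path is a starting point of its own. From there I count a barrier of 42.2 kcal/mol in electronic energy above the minimum at the reactant end of the path at ωB97M-V/def2-TZVP//B3LYP-D3(BJ)/def2-SVP in the gas phase.

Last, I look at where the step leads. The step costs a 17.5 kcal/mol reaction energy in electronic energy between the minima at the two ends of the path at ωB97M-V/def2-TZVP//B3LYP-D3(BJ)/def2-SVP in the gas phase. The geometry level alone has a 7.7 kcal/mol reaction energy in electronic energy between the minima at the two ends of the path at B3LYP-D3(BJ)/def2-SVP in the gas phase. The separated products give a 21.6 kcal/mol reaction energy in electronic energy between the separate, relaxed molecules of the two sides at ωB97M-V/def2-TZVP//B3LYP-D3(BJ)/def2-SVP in the gas phase. The blind forecast of 8.0 kcal/mol for the reaction energy in electronic energy between the separate, relaxed molecules of the two sides at ωB97M-V/def2-TZVP//B3LYP-D3(BJ)/def2-SVP in the gas phase was 13.6 kcal/mol too low.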